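In `CN(C)C(=O)C1CC[C:6](=[O+:3][O-:4])CC1>>CN(C)C(=O)C1CC[C:6]2(CC1)[O:3][O:4]2`, C6-O4 forms and C6-O3 drops to a single bond. On the left, O4 carries the formal negative charge and O3 the formal positive charge; the right side shows neither. The product holds a three-membered ring on the six-membered carbocycle, and the dimethylamide group stands on that carbocycle at both ends of the arrow. As drawn, from left to right, this step is a closure of a carbonyl oxide to a dioxirane. How high is the barrier of this step? And once a value is in hand, what does it stand for: which kind of energy, and counted from which starting point?

Unless the sentence names something else, read every energy as electronic energy at ωB97M-V/def2-TZVP on geometries from B3LYP-D3(BJ)/def2-SVP in the gas phase and every barrier as measured from the reactant at its lowest located minimum. The saddle point lies at a 20.8 kcal/mol barrier at ωB97M-V/def2-TZVP//B3LYP-D3(BJ)/def2-SVP in the gas phase, in electronic energy, above the reactant at its lowest located minimum. From there the account goes one kind of energy at a time. Zero-point energy is the vibrational energy that a molecule retains even in its lowest vibrational state. Including it, the calculation arrives at a 20.0 kcal/mol barrier at ωB97M-V/def2-TZVP//B3LYP-D3(BJ)/def2-SVP in the gas phase, in electronic energy with zero-point energy, above the reactant at its lowest located minimum. Going from electronic energy to electronic energy with zero-point energy at B3LYP-D3(BJ)/def2-SVP in the gas phase moves the barrier, counted from the reactant at its lowest located minimum, by 0.8 kcal/mol: the two values count as about the same. Enthalpy is the next kind, with a 19.6 kcal/mol barrier at ωB97M-V/def2-TZVP//B3LYP-D3(BJ)/def2-SVP in the gas phase, in enthalpy, above the reactant at its lowest located minimum. Going from electronic energy to enthalpy at B3LYP-D3(BJ)/def2-SVP in the gas phase lowers the barrier, counted from the reactant at its lowest located minimum, by 1.2 kcal/mol. Free energy comes next in the harmonic treatment, with a 20.6 kcal/mol barrier at ωB97M-V/def2-TZVP//B3LYP-D3(BJ)/def2-SVP in the gas phase, in free energy (harmonic, 1 atm), above the reactant at its lowest located minimum. Going from electronic energy to free energy (harmonic, 1 atm) at B3LYP-D3(BJ)/def2-SVP in the gas phase moves the barrier, counted from the reactant at its lowest located minimum, by 0.2 kcal/mol: the two values count as about the same. A separate treatment of the low modes brings a 20.5 kcal/mol barrier at ωB97M-V/def2-TZVP//B3LYP-D3(BJ)/def2-SVP in the gas phase, in free energy (low modes after Grimme, 1 atm), above the reactant at its lowest located minimum. The standard state is another setting, and the harmonic treatment with the new standard state stands at a 20.6 kcal/mol barrier at ωB97M-V/def2-TZVP//B3LYP-D3(BJ)/def2-SVP in the gas phase, in free energy (harmonic, 1 M), above the reactant at its lowest located minimum. The low-mode treatment with that same standard state stands at a 20.5 kcal/mol barrier at ωB97M-V/def2-TZVP//B3LYP-D3(BJ)/def2-SVP in the gas phase, in free energy (low modes after Grimme, 1 M), above the reactant at its lowest located minimum.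

The count itself also has a starting point, and so far it has been the reactant at its lowest located minimum. Where does the path itself begin? Taken from there, the climb comes out as a 20.5 kcal/mol barrier at ωB97M-V/def2-TZVP//B3LYP-D3(BJ)/def2-SVP in the gas phase, in electronic energy, above the minimum at the reactant end of the path.

Where does the step lead? The step has a -21.8 kcal/mol reaction energy at ωB97M-V/def2-TZVP//B3LYP-D3(BJ)/def2-SVP in the gas phase, in electronic energy, between the minima at the two ends of the path. The geometry level gives a -17.7 kcal/mol reaction energy at B3LYP-D3(BJ)/def2-SVP in the gas phase, in electronic energy, between the minima at the two ends of the path.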